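`C[C:9]1(C)[C:5](=O)[O:1][C@@H:4]1c1ccccc1Cl`

Notes for later, starting from the drawing. The ring holds four atoms: C9, C5, O1 and C4. C9 carries two methyl groups and has no hydrogen. C5 is the carbonyl carbon, with its carbonyl oxygen outside the ring. O1 is the ring oxygen, bonded to both C5 and C4. C4 carries one hydrogen and an ortho-chlorophenyl group, and it is a stereocentre. The whole reaction as drawn:

`C[C:9]1(C)[C:5](=O)[O:1][C@@H:4]1c1ccccc1Cl>>C[C:9](C)=[CH:4]c1ccccc1Cl.O=[C:5]=[O:1]`

As drawn, from left to right, this step is a loss of carbon dioxide from a beta-lactone ([2+2] cycloreversion to an alkene).

Reading the two sides against each other, C9-C5 breaks and C4-O1 breaks. Those are the two bonds that go. C9-C4 rises to a double bond, and this is the alkene, with the two methyl groups at one end and the aryl group at the other. O1-C5 rises to a double bond as well. C5 leaves with both of its oxygens as carbon dioxide.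

The saddle point between the lactone and the two products was located at B3LYP-D3(BJ)/def2-SVP in gas phase, and the minima on both sides come from that same level. Every other level below is a single point on those structures. Two things stay open. How high is the barrier at this saddle point? And how far does that number differ from one level to the next?

Energies are given in electronic energy at B3LYP-D3(BJ)/def2-SVP in the gas phase, unless something else is named, and a barrier is counted from the reactant at its lowest located minimum. The step carries a 40.3 kcal/mol barrier in electronic energy above the reactant at its lowest located minimum at B3LYP-D3(BJ)/def2-SVP in the gas phase. For the overall change the calculation finds a reaction energy of -8.0 kcal/mol in electronic energy between the separate, relaxed molecules of the two sides at B3LYP-D3(BJ)/def2-SVP in the gas phase.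

Next comes a change of basis set alone. The same saddle point now carries a 38.9 kcal/mol barrier in electronic energy above the reactant at its lowest located minimum at B3LYP-D3(BJ)/6-31G(d)//B3LYP-D3(BJ)/def2-SVP in the gas phase. Going from B3LYP-D3(BJ)/def2-SVP to B3LYP-D3(BJ)/6-31G(d)//B3LYP-D3(BJ)/def2-SVP, in electronic energy in the gas phase, lowers the barrier, counted from the reactant at its lowest located minimum, by 1.3 kcal/mol. The overall change comes to a reaction energy of -7.7 kcal/mol in electronic energy between the separate, relaxed molecules of the two sides at B3LYP-D3(BJ)/6-31G(d)//B3LYP-D3(BJ)/def2-SVP in the gas phase.

Now the functional, with the basis set kept. What does the saddle point carry here? The answer is a 45.6 kcal/mol barrier in electronic energy above the reactant at its lowest located minimum at PBE0-D3(BJ)/def2-SVP//B3LYP-D3(BJ)/def2-SVP in the gas phase. Going from B3LYP-D3(BJ)/def2-SVP to PBE0-D3(BJ)/def2-SVP//B3LYP-D3(BJ)/def2-SVP, in electronic energy in the gas phase, raises the barrier, counted from the reactant at its lowest located minimum, by 5.3 kcal/mol. The overall change stands at a reaction energy of -1.7 kcal/mol in electronic energy between the separate, relaxed molecules of the two sides at PBE0-D3(BJ)/def2-SVP//B3LYP-D3(BJ)/def2-SVP in the gas phase.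

Last, both parts of the name change in one go. For this saddle point the result is a 47.4 kcal/mol barrier in electronic energy above the reactant at its lowest located minimum at M06-2X/def2-TZVP//B3LYP-D3(BJ)/def2-SVP in the gas phase. Going from B3LYP-D3(BJ)/def2-SVP to M06-2X/def2-TZVP//B3LYP-D3(BJ)/def2-SVP, in electronic energy in the gas phase, raises the barrier, counted from the reactant at its lowest located minimum, by 7.1 kcal/mol. The overall change comes out as a reaction energy of -9.4 kcal/mol in electronic energy between the separate, relaxed molecules of the two sides at M06-2X/def2-TZVP//B3LYP-D3(BJ)/def2-SVP in the gas phase.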